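Take the reactant end of the path, where every bond still stands as drawn on the left of this scheme: `C[C:4](C)=[CH2:5].CC(C)[C:8](=[O:6])[O:1][OH:3]>>C[C:4]1(C)[CH2:5][O:3]1.CC(C)[C:8]([OH:6])=[O:1]`.

As drawn, from left to right, this step is an epoxidation of an alkene by a peracid (the Prilezhaev reaction).

On the left, C4 carries two methyl groups and is double-bonded to the methylene carbon C5. The other molecule has an isopropyl group on C8, the carbonyl oxygen O6 on C8 as well, and a short chain running from C8 through O1 to O3, which ends in the hydrogen H3. The right side shows a three-membered ring of two carbons and one oxygen, next to a carboxylic acid. The oxygen in that ring is O3, and its carbons are C4 and C5.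

Now set the two sides against each other. Three bonds form: C5-O3, C4-O3 and H3-O6. Two break: O3-H3 and O3-O1. C4-C5 and C8-O6 each drop to a single bond, and O1-C8 rises to a double bond. So O3 goes over to C4 and C5, and H3 goes over to O6. Three things I want from the calculation: where the top of the climb lies, how high it is, and in what order these bonds move.

Two conventions for what comes next. The setting, unless another is named: electronic energy, B3LYP-D3(BJ)/def2-SVP, the gas phase, with a barrier measured from the complex of the two partners. By bond order is meant the Wiberg bond order in the IAO basis, by charge the IAO charge.

Look at the bonds around O3 and at H3-O6. 2% into the stretch of the path in which the bonds change, the electronic energy at B3LYP-D3(BJ)/def2-SVP in the gas phase stands at 8.7 kcal/mol above the complex of the two partners; C5-O3 is 2.43 Å long (bond order 0.06), C4-O3 is 2.47 Å long (0.05), H3-O6 is 1.74 Å long (0.10), O3-H3 is 0.99 Å long (0.75), O3-O1 is 1.49 Å long (0.90).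

Where does the transition state lie? The transition state is reached at 39% of the stretch of the path in which the bonds change. How far have the bonds come there? The several forming and breaking bonds have made 27% of their change in bond order at the transition state, on average: by that measure (under 40% early, over 60% late) it is early; where it lies on the way, in per cent of the stretch, is another measure.

How high is that top? The calculation gives a barrier that comes to 17.6 kcal/mol in electronic energy above the complex of the two partners at B3LYP-D3(BJ)/def2-SVP in the gas phase. Beside it stands a barrier that comes to 26.7 kcal/mol in electronic energy above the complex of the two partners at ωB97M-V/def2-TZVP//B3LYP-D3(BJ)/def2-SVP in the gas phase.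

Do the bonds change together or one after the other? Along the path O3-H3 lags behind O3-O1, and along the path O3-H3 lags behind C5-O3. The path runs in one stage.

And the two bonds at H3? Along the path H3-O6 and O3-H3 change together.

Where does each bond reach the midpoint of its change? O3-O1 reaches half of its change at 41% of the stretch of the path in which the bonds change, and C5-O3 reaches half of its change at 50% of that stretch. C4-O3 reaches half of its change at 62% of that stretch. H3-O6 reaches half of its change at 82% of that stretch, and O3-H3 reaches half of its change at 83% of that stretch.

Now back to the bonds around O3 and to H3-O6. 76% into the stretch of the path in which the bonds change, the electronic energy at B3LYP-D3(BJ)/def2-SVP in the gas phase stands at 2.1 kcal/mol above the complex of the two partners; C5-O3 is 1.65 Å long (bond order 0.77), C4-O3 is 1.83 Å long (0.58), H3-O6 is 1.45 Å long (0.31), O3-H3 is 1.13 Å long (0.55), O3-O1 is 2.18 Å long (0.11).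

The point at 76% of that stretch is not the path's end: its energy stands 57.4 kcal/mol above the minimum at the product end of the path. In the calculation, the step has a reaction energy of -55.3 kcal/mol in electronic energy between the minima at the two ends of the path at B3LYP-D3(BJ)/def2-SVP in the gas phase.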